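What happens in this step, and how far does its barrier depend on the calculation behind it? Start with the groups on the drawing, `C[B:3](C)[C@@H:6]1[CH:4]=[CH:1][CH:9]=[C:5]1c1cccc(Cl)c1>>C[B:3](C)[C@:5]1(c2cccc(Cl)c2)[CH:6]=[CH:4][CH:1]=[CH:9]1`: a dimethylboryl group sits on C6, and a chlorophenyl group sits on C5, the ring carbon right next to it. The step drawn here, read from left to right, is a [1,5]-sigmatropic shift of a boryl group around a cyclopentadiene ring.

Take the reactant atom by atom. Its ring has five carbons, and going round from C6 they run C4, C1, C9, C5 and back to C6. Two ring bonds are drawn double, C1-C4 and C5-C9. C6 is the one saturated ring carbon, and it holds a hydrogen and the boron atom B3. C4, C1 and C9 each carry one hydrogen. C5 carries no hydrogen, and its substituent is the phenyl ring, with the chlorine meta to the bond to C5. B3 has three carbon neighbours: two methyl carbons and one ring carbon. Neither structure has a formal charge, and the two are isomers.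

Now the bonds. The B3-C6 bond breaks and the B3-C5 bond forms, so the boron passes to the adjacent ring carbon. The ring itself stays intact, and no hydrogen changes its carbon. Four ring bonds change their order as drawn: C1-C4 and C5-C9 each drop to a single bond, while C6-C4 and C9-C1 each rise to a double bond. In the product, `C[B:3](C)[C:5]1(c2cccc(Cl)c2)[CH:6]=[CH:4][CH:1]=[CH:9]1`, C5 is the saturated ring carbon and holds both the boron and the chlorophenyl group, and C6 keeps its hydrogen as a member of a double bond.

Geometries from B3LYP-D3(BJ)/def2-SVP; on them electronic energies in the gas phase, barriers from the reactant at its lowest located minimum. From M06-2X/def2-TZVP to ωB97M-V/def2-TZVP this step's barrier goes from 7.4 kcal/mol to 7.5 kcal/mol: by +0.1 kcal/mol. In its class, 38 steps computed alike, the same change comes to +0.7 kcal/mol in the median and to between 0.0 kcal/mol and +0.9 kcal/mol in eight of ten: this step lies inside that span. A next step of this class computed alike: its barrier at M06-2X/def2-TZVP plus the class's median, give or take 0.7 kcal/mol, is what to expect at ωB97M-V/def2-TZVP: it held in eight of ten or more of these steps. For this step too the sum came within the allowance: 8.1 kcal/mol, 0.6 kcal/mol from its barrier at ωB97M-V/def2-TZVP; without the median added the miss is 0.1 kcal/mol; this step is one of the 38 steps counted.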